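Here is the step as drawn, with the reacting atoms labelled: `C1c2ccccc2CN1C(=O)c1c([c:2]c(O)c(c1)-n1ccc2cc(ccc12)C)OC[CH:9]=[CH2:8]>>c1cn(-c2cc(C(=O)N3Cc4c(cccc4)C3)c3[c:2]([CH2:8][CH:9]CO3)c2O)c2c1cc(C)cc2`. C2 is a ring carbon of the benzene ring that carries the unpaired electron and bears neither hydrogen nor substituent. One neighbour of C2 holds a hydroxyl group. The other neighbour holds the ether oxygen of the allyl group. That oxygen carries a methylene group, which is bonded to C9, and C9 is doubly bonded to the terminal carbon C8. The remaining ring positions hold a hydrogen, an amide group and an indole nitrogen.

The step is an attack of an aryl radical on an allyl group that makes a six-membered ring.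

Which bonds have to change? C8-C2 forms, and no drawn bond breaks. C8-C9 becomes a single bond, and in the product the unpaired electron sits on C9.

How far apart are C8 and C2 at the saddle point, and what has happened to the double bond there? The optimised transition state has C8-C2 of length 2.33 Å at the saddle, against a C8-C2 distance of 1.51 Å at the product end of the path. In the calculation, the C8-C9 bond shows C8-C9 at 1.32 Å at the path's start, a C8-C9 distance of 1.35 Å at the saddle and a C8-C9 distance of 1.48 Å at the path's product end.

How high is the step, and where does it finish? As for the energies, the measure is gas-phase electronic energy, from the path's first minimum. OrbMol v2 (a neural network potential) yielded energies and coordinates. The ring closure has a barrier of 5.2 kcal/mol. For the overall change, the computation returns a reaction energy of -40.3 kcal/mol, from one end of the path to the other. The path began from a single initial conformer. The potential mimics ωB97M-V/def2-TZVPD.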